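`N#C[C@@:7]12[CH:2]=[CH:5][C@@H:3]([CH2:4][CH2:11]1)[C:9](C#N)=[C:1]2C#N>>N#C[c:7]1[cH:2][cH:5][cH:3][c:9](C#N)[c:1]1C#N.[CH2:4]=[CH2:11]`

`N#C[C:1]1=[C:9](C#N)[C@@H:3]2[CH:5]=[CH:2][C@@:7]1(Cl)[CH2:11][CH2:4]2>>N#C[c:1]1[c:7](Cl)[cH:2][cH:5][cH:3][c:9]1C#N.[CH2:4]=[CH2:11]`

One class holds both reactions shown: taken from left to right as drawn, either one is a retro-Diels-Alder loss of an alkene from a bicyclooctadiene to an arene.

The cyano member and the chloro member share one carbon skeleton and one set of bond changes. The left-hand side of each is a single bicyclic molecule with C7 and C3 as bridgeheads. Three bridges join these two atoms: C2 and C5, linked by a double bond; C1 and C9, linked by a double bond and each bearing a cyano group; and C11 and C4, linked by a single bond. The right-hand side of each consists of two molecules, a six-membered arene and ethene. C7-C11 and C3-C4 are gone, and every bond of the right-hand side joins atoms already bonded on the left. C4-C11 rises to a double bond in ethene. C7-C2, C7-C1, C5-C3 and C3-C9 gain double-bond character, and C2-C5 and C9-C1, double on the left, become ring bonds of the arene. The one group that is changed stands on C7: a cyano group in the cyano member, a chloro group in the chloro member. On the left-hand side it sits on a bridgehead, directly on an atom of the breaking bond C7-C11. On the right-hand side it sits on that same atom, now an arene carbon between C1 and C2.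

For both members the reaction energy is taken between the separate, relaxed molecules of the two sides, right-hand side less left-hand side; structures are not part of the comparison: reactants and products are those of B3LYP-D3(BJ)/def2-SVP, and so are the harmonic frequencies; two reaction energies within 1.0 kcal/mol of each other are too close to call; otherwise the more negative one is named as the lower; the reaction energies compared come from the single level B3LYP-D3(BJ)/def2-SVP, for the gas phase; in the free energies the temperature is 298.15 K and each molecule is an ideal gas at 1 atm; one molecule ends as two in both reactions: translation and rotation are gained at the cost of vibration, a gain of entropy that the free energy counts and the electronic energy does not. In electronic energy the cyano member shows a reaction energy of 0.6 kcal/mol, the chloro member one of 2.7 kcal/mol, so that the cyano member lies 2.1 kcal/mol lower. In free energy, -15.2 kcal/mol is computed as the reaction energy of the cyano member, -13.8 kcal/mol as that of the chloro member: a difference of 1.4 kcal/mol, and the cyano member lies lower. On paper, the chloro member's reaction forwards and the cyano member's backwards add up to an exchange, whose energy is the chloro member's reaction energy less the cyano member's. From electronic energy to free energy, -15.8 kcal/mol is the shift of the cyano member's reaction energy and -16.5 kcal/mol that of the chloro member's; that takes the difference from +2.1 kcal/mol to +1.4 kcal/mol: a change of 0.7 kcal/mol. In this class, where 74 pairs of 79 reactions are counted, this change of the kind of energy shifts a reaction energy by 16.3 kcal/mol and the difference within a pair by 0.2 kcal/mol, median sizes; in eight pairs out of ten the difference changes by at most 0.7 kcal/mol; ranking is possible in electronic energy for 34 pairs: in free energy the ranking comes out the same in 32, opposite in none, too close to call in 2; this pair is one of the pairs counted for the class. If a pair is a new one of this class, carry the difference in electronic energy over unchanged; eight times out of ten the difference in free energy lies within 0.7 kcal/mol of that; in 32 of the 34 ranked pairs the lower member stays the same; one reaction energy alone shifts by 16.3 kcal/mol in the median, at least double the 0.2 kcal/mol of a difference; the accuracy of the harmonic treatment is not what these counts test. This pair's own difference changes by 0.7 kcal/mol between the two settings, within the rule's 0.7 kcal/mol; and the cyano member keeps the lower reaction energy from electronic energy to free energy.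

How often such an estimate holds was counted on some computed cases of the class; for further cases it may hold less often.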